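`O=[S:2]1(=O)[CH2:3][C:5](C(F)(F)F)=[CH:6][C@H:8]1c1ccccc1>>O=[S:2]=O.FC(F)(F)[C:5](=[CH2:3])/[CH:6]=[CH:8]/c1ccccc1`

`O=[S:2]1(=O)[CH2:3][C:5](F)=[CH:6][C@@H:8]1c1ccccc1>>O=[S:2]=O.F[C:5](=[CH2:3])/[CH:6]=[CH:8]/c1ccccc1`

The two reactions drawn here belong to one class: read from left to right, each is a cheletropic loss of sulfur dioxide from a 3-sulfolene to a diene.

Common to the trifluoromethyl member and the fluoro member is the skeleton of the reactant, a five-membered cyclic sulfone with one carbon-carbon double bond in the ring. Going round that ring, the sulfur atom S2 carries two oxygen atoms and is bonded to the methylene carbon C3. C3 is bonded to C5, and C5 is joined by the double bond to C6, which bears one hydrogen. C6 is bonded to C8, which carries one hydrogen and a phenyl group and is bonded back to S2. In both members C3-S2 and C8-S2 break, and S2 leaves with its two oxygen atoms as sulfur dioxide. Along the carbon chain, C3-C5 rises to a double bond, C5-C6 drops to a single bond and C6-C8 rises to a double bond. The one group that is changed sits on C5: a trifluoromethyl group in the trifluoromethyl member, a fluorine atom in the fluoro member. C5 has no bond to S2; it stands next to C3, an atom that loses its bond to S2, and C8 lies further off, across C6. The second product in each member is an open-chain diene, with C3 as its methylene end, the changed group still on C5, and C5 and the phenyl group drawn trans across the C6-C8 double bond.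

The geometries come from B3LYP-D3(BJ)/def2-SVP for both levels; which barrier is the lower is said only for gaps over 1.0 kcal/mol; the barriers are told in electronic energy, in the gas phase; the two barriers have one kind of zero: the reactant at its lowest located minimum.

The trifluoromethyl member comes to a barrier of 14.9 kcal/mol at B3LYP/def2-SVP, the fluoro member to one of 13.2 kcal/mol; the fluoro member's is the lower by 1.7 kcal/mol.

The barriers at B3LYP-D3(BJ)/def2-SVP are 16.3 kcal/mol for the trifluoromethyl member and 14.6 kcal/mol for the fluoro member: the fluoro member has the lower one, by 1.7 kcal/mol.

With the change of level the trifluoromethyl member's barrier moves by +1.4 kcal/mol and the fluoro member's by +1.4 kcal/mol: taken as the fluoro member's barrier less the trifluoromethyl member's, the gap is -1.7 kcal/mol before the change and after, no move to the tenth.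

With 397 pairs of 293 reactions of this class counted, the sizes of the moves have these medians: 0.7 kcal/mol for a barrier, 0.5 kcal/mol for a gap; for eight of ten gaps the move is 1.1 kcal/mol or less; the order that is called at B3LYP/def2-SVP, in 246 pairs, stands at B3LYP-D3(BJ)/def2-SVP in 192, is turned round in none and is too close to call in 54; this pair is among those counted.

When a further pair of the class is taken up, the gap at B3LYP/def2-SVP stands for the gap at B3LYP-D3(BJ)/def2-SVP, give or take 1.1 kcal/mol in eight cases of ten; the barriers themselves move somewhat further: 0.7 kcal/mol in the median against 0.5 kcal/mol, less than twice as far; these numbers are on the change of level alone, not on how true either level is.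

Here the gap moves by 0.0 kcal/mol and so lies within the 1.1 kcal/mol that eight of ten keep; the fluoro member has the lower barrier at B3LYP/def2-SVP and at B3LYP-D3(BJ)/def2-SVP alike: the order holds.

How often such an estimate holds was counted on some computed cases of the class; for further cases it may hold less often.

On the same geometries the more reliable ωB97M-V/def2-TZVP gives barriers of 30.4 kcal/mol for the trifluoromethyl member and 28.0 kcal/mol for the fluoro member.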